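Which bonds have to be made and broken in `FC(F)(F)[C:1]#[N+:8][O-:3].COC(=O)[C:5](CO)=[CH2:9]>>COC(=O)[C@@:5]1(CO)[O:3][N:8]=[C:1](C(F)(F)F)[CH2:9]1`? Two bonds have to be made: C1-C9 forms and O3-C5 forms. No bond has to be broken outright. C1-N8 drops to a double bond, and C9-C5 drops to a single bond.

Now look at the partners one at a time. The molecule `[O-:3][N+:8]#[C:1]C(F)(F)F` has a chain of three atoms, O3, N8 and C1. O3 carries a formal negative charge, N8 carries a formal positive charge, and N8 is triply bonded to C1. What does C1 bear? A trifluoromethyl group, and that is its one substituent. The other partner, `[CH2:9]=[C:5](CO)C(=O)OC`, has its double bond between C5 and C9. C9 is a methylene end with two hydrogens and no substituent. C5 bears two groups: a methyl ester group, joined through its carbonyl carbon, and a hydroxymethyl group. The product is `COC(=O)[C@]1(CO)CC(C(F)(F)F)=NO1`.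

The step drawn here, read from left to right, is a 1,3-dipolar cycloaddition of a nitrile oxide to an alkene.

Which end of one partner meets which end of the other? As drawn, the oxygen O3 ends up on the substituted carbon C5, and the carbon C1 ends up on the methylene end C9. Read round the product, and you find the ring running C5, O3, N8, C1, C9 and closing back on C5. What does each atom hold there? C1 has the trifluoromethyl group, C9 and a double bond to N8. N8 stands between C1 and O3 and has no substituent of its own. O3 is bonded to N8 and C5, and the two formal charges are gone. C9 keeps its two hydrogens and sits between C1 and C5. C5 has four different neighbours: O3, C9, the ester group and the hydroxymethyl group. The product is drawn with a defined configuration at that centre.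

Between the two ends lies the saddle point. There the reacting atoms form a ring of five atoms, and the ester carbonyl group is s-trans to the reacting C5-C9 double bond. What share of the two new bonds has been made at that saddle point?

A bond's progress is the share made of its change in Wiberg bond order from end to end of the path; the energies, electronic, in the gas phase, at B3LYP-D3(BJ)/def2-SVP, count from the complex of the two partners. 11.7 kcal/mol is the barrier, -41.2 kcal/mol the reaction energy. The saddle point has C1-C9 at 2.17 Å (bond order 0.30) and O3-C5 at 2.55 Å (bond order 0.15). 23%: so far, on the mean, the two forming bonds have come at the saddle point; over 1,461 steps of the class, computed alike, the median is 26%, and the middle eight tenths run from 21% to 31%: this step lies inside that span. Up to a reaction energy of -34.6 kcal/mol, their median, these steps make up the more downhill half, with saddle points at a median of 24%; the other half at 29%: in this class the bonds have come less far at the saddle points of the more downhill steps; this step is of the more downhill half. The 87 classes computed alike, cut in three by their median reaction energies: in the most downhill third (-107.9 kcal/mol to -31.5 kcal/mol) the classes' saddle points lie at a median of 27%, in the middle third at 39%, in the third at the uphill end (-9.5 kcal/mol to +39.7 kcal/mol) at 51%; this step's class, at -34.6 kcal/mol, is of the first third; for related steps textbooks know this direction, the more downhill the earlier the saddle point, as the Hammond postulate. Eight of ten or more of the steps of this step's class keep within 5 points of its median; allow for as much on a next step of the class; less far the more downhill that next step is. For steps of this kind the more reliable ωB97M-V/def2-TZVP puts the reaction energy about 10 kcal/mol lower than B3LYP-D3(BJ)/def2-SVP does, which would make it about -51 kcal/mol for this step. At ωB97M-V/def2-TZVP the median reaction energy for this step's class would be about -45 kcal/mol in place of -34.6 kcal/mol.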